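Notes to self, groups first, read off `COC(OC)[C:8]#[N+:5][CH-:2][C:4](C)=[CH2:3]>>COC(OC)[C:8]1=[N:5][CH:2]=[C:4](C)[CH2:3]1`. C8 carries a dimethoxymethyl group, meaning one carbon with a hydrogen and two methoxy groups on it, and C8 is triply bonded to N5. N5 bears the formal plus charge and C2 the formal minus charge. C2 holds one hydrogen and links N5 to C4. C4 carries a methyl group and is double-bonded to C3, a bare methylene end. The reactant is an open chain with its two charges on neighbouring atoms, and N5, C2 and C4 lie between the two atoms that meet in this step, C8 and C3.

C8-C3 forms, and this new bond closes the chain on itself. In the same step, C4-C3 drops to a single bond and C2-C4 rises to a double bond, while the carbon-nitrogen triple bond becomes a double bond. The product is a neutral five-membered ring with one nitrogen in it. C3 is now a ring methylene group bonded to C8, and C2 is a ring carbon that keeps its one hydrogen.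

The numbers of 53 reactions of our own computing, each, as drawn, a 1,5-electrocyclisation of a C-vinyl nitrile ylide, stand together on a card (a summary in numbers, counted over reactions of one class) of this reaction's class; without exception they start from a nitrile ylide with a prop-1-en-2-yl group on the carbanion carbon and a carbon group on the nitrile carbon, a C-vinyl nitrile ylide with methyl on the nitrile carbon and a group on the inner carbon of the vinyl group or a C-vinyl nitrile ylide with a para-substituted phenyl ring on the nitrile carbon. Electronic energies throughout, at ωB97M-V/def2-TZVP//B3LYP-D3(BJ)/def2-SVP in the gas phase; barriers are measured from the minimum at the reactant end of the path. 9.9 kcal/mol is the card's median barrier, and 9.1 kcal/mol to 10.8 kcal/mol holds eight of ten of its barriers. With each member left out in turn, the median of the others misses its barrier by 0.6 kcal/mol on the mean and comes within two kcal/mol for 100% of them. For this reaction the estimate, the median of the other members, is 9.9 kcal/mol. This reaction's calculated barrier is 10.5 kcal/mol. That lies inside the span of the card's middle eight tenths. By 0.6 kcal/mol the estimate is too low: a miss about as large as the card's mean error, 0.6 kcal/mol. At the saddle point, C8-C3: between 2.43 Å and 2.46 Å in eight of ten of the card's reactions, 2.45 Å by the card's estimate, 2.44 Å in the calculation.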